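`C[N:4](C)[C:6](C)(C)C.N[CH:8]=[O:3]`

Question: which bonds change between a tertiary amine and formamide in this step, and where does its barrier stand among the steps of its class?

The structures carry two methyl groups and a tert-butyl group on N4, and an amino group and one hydrogen on C8, in the reaction `C[N:4](C)[C:6](C)(C)C.N[CH:8]=[O:3]>>C[N:4](C)[C@H:8](N)[O:3][C:6](C)(C)C`. Steps of two public data sets, computed anew, with the same pattern of forming, breaking and order-changing bonds between the same elements make up its class.

One reactant, `C[N:4](C)[C:6](C)(C)C`, is a tertiary amine. Its nitrogen N4 has three carbon neighbours: two methyl carbons and C6, the central carbon of the tert-butyl group, which also bears three methyl groups. The other reactant, `N[CH:8]=[O:3]`, is formamide. Its carbon C8 bears the amino group and the hydrogen and is double-bonded to O3, an oxygen with no other neighbour. Both molecules are drawn neutral, and the product is drawn neutral too.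

Four atoms take part in the bond changes: N4, C6, C8 and O3. The bond N4-C8 forms, and it joins the amine nitrogen to the carbonyl carbon of formamide. The bond C6-N4 breaks, so the tert-butyl group parts from the nitrogen, while the two methyl groups stay on N4. The bond C6-O3 forms, and the tert-butyl group now stands on the oxygen. The bond C8-O3 drops to a single bond. At the saddle point the reacting atoms form a ring of four atoms.

In the product, `C[N:4](C)[C@H:8](N)[O:3][C:6](C)(C)C`, C8 bears four different groups: the hydrogen, the amino group, the dimethylamino nitrogen N4 and the tert-butoxy oxygen O3. It is drawn as a stereocentre.

On geometries from B3LYP-D3(BJ)/def2-SVP throughout: electronic energies in the gas phase, with barriers from the separated molecules. This step's barrier is 73.8 kcal/mol at B3LYP/def2-SVP and 66.5 kcal/mol at B3LYP-D3(BJ)/def2-SVP: it moves by -7.3 kcal/mol. The 121 steps of its class computed alike show -5.4 kcal/mol in the median for that change, eight of ten between -7.3 kcal/mol and -4.1 kcal/mol: this step lies at the lower edge of that span. What to allow for on a next step of this class computed alike: 1.9 kcal/mol around the barrier at B3LYP/def2-SVP with the class's median added, as in eight of ten or more of these steps. For this step too the sum came within the allowance: 68.4 kcal/mol, 1.9 kcal/mol from its barrier at B3LYP-D3(BJ)/def2-SVP; without the median added the miss is 7.3 kcal/mol; this step is itself among the 121 steps counted.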